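The bonds to be made and broken are read from the drawn reaction `CO[B:7](OC)[CH2:4]/[CH:2]=[CH:8]/Cl.C[CH:6]=[O:3]>>CO[B:7](OC)[O:3][C@@H:6](C)[C@H:8](Cl)[CH:2]=[CH2:4]`. The step drawn here, read from left to right, is an allylboration of an aldehyde. Two bonds form, C8-C6 and B7-O3, and one breaks, C4-B7. The boronic ester `CO[B:7]([CH2:4]/[CH:2]=[CH:8]/Cl)OC` carries two methoxy groups and the methylene carbon C4 on B7; C4 is joined to C2, and C2 is double-bonded to C8, which bears a chlorine atom and a hydrogen atom. The aldehyde `C[CH:6]=[O:3]` is acetaldehyde: C6 bears a methyl group and a hydrogen atom and is double-bonded to O3. In the same step, O3-C6 and C8-C2 each drop to a single bond, and C2-C4 rises to a double bond. In the product `[CH2:4]=[CH:2][C@@H:8](Cl)[C@H:6](C)[O:3][B:7](OC)OC`, B7 carries three oxygen atoms, and C6 and C8 are neighbouring stereocentres, one bearing O3 and the methyl group, the other the chlorine atom and the vinyl group C2-C4. At the saddle point, the reacting atoms B7, O3, C6, C8, C2 and C4 form a ring of six atoms with a boat shape. In this class two molecules meet at the saddle point; level, geometries and harmonic frequencies: B3LYP-D3(BJ)/def2-SVP; ideal gases, 298.15 K, 1 atm each; barriers count from the separated molecules. Three terms lead from the electronic barrier to the free energy of activation: zero-point energy, thermal enthalpy, and minus the temperature times the entropy, each as a change. This step's barrier goes from 7.6 kcal/mol in electronic energy to 24.2 kcal/mol in free energy: by +16.6 kcal/mol. Two molecules become one unit at the saddle point, so free motion turns into vibration: the entropy term alone comes to +16.2 kcal/mol. Over 56 counted steps of the class: a median correction of +17.2 kcal/mol, +16.3 kcal/mol to +18.2 kcal/mol for four in five; this step's correction lies inside that range. With only the electronic barrier of a further step in hand: add 17.2 kcal/mol, keep 1.0 kcal/mol as margin; at least four of five counted steps lay inside. Here: 7.6 kcal/mol plus 17.2 kcal/mol makes 24.8 kcal/mol, against 24.2 kcal/mol computed: 0.6 kcal/mol apart, inside the margin. On the same geometries the more reliable ωB97M-V/def2-TZVP gives this step an electronic barrier of 14.6 kcal/mol.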